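`C[C@H]([C:8]([N:9]1[CH2:3][CH2:7][CH:4]([CH2:2]n2c3c(nc2C)cncc3)[CH2:6][CH2:5]1)=[O:1])c1ccc(N)cc1`

The part that moves is the ring C6-C5-N9-C3-C7-C4, here in its whole molecule: `C[C@H]([C:8]([N:9]1[CH2:3][CH2:7][CH:4]([CH2:2]n2c3c(nc2C)cncc3)[CH2:6][CH2:5]1)=[O:1])c1ccc(N)cc1`. No bond forms or breaks: this is a piperidine ring moving out of its chair. N9 carries the carbonyl carbon C8, with O1 on it, and C8 leads on to a branched carbon holding a methyl group and a benzene ring with an amino group. A neural network potential named OrbMol v2 provided geometries and energies. C4 carries the methylene C2, which ties the ring to a nitrogen of a fused imidazole and pyridine unit with its own methyl group. C2 on C4 is equatorial in the starting chair.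

The forecaster saw the amide on N9, read that nitrogen as nearly planar and conjugated with C8 and O1, and reasoned that one corner of the chair was already flattened, with some of the torsional strain of leaving a saturated ring removed. From there the forecast started at the familiar all-carbon chair-to-twist values and shifted both barrier and endpoint downward, arguing that the torsions about C5-N9 and C3-N9 already held a shape the twist form tolerated. The branched carbon beside C8 seemed to press against C3 and C5, but that group could rotate to adapt, and the forecaster gave it little weight. C2 was taken to reach a pseudo-equatorial site in the twist form at little cost, with gauche contacts from its attached nitrogen to C6 or C7 adding only a touch. The arm carrying the fused heteroaromatic was free to swing and follow, and although folding between the aromatic units in the gas phase could shift the energies a little, the forecaster assumed the conformation stayed essentially preserved. The commitment was a barrier and an endpoint both somewhat under the all-carbon values.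

Now the calculation. The two minima are a chair and a twist-boat. Barriers count from the starting minimum, as gas-phase electronic energy. The ring pays a climb of 10.2 kcal/mol to the saddle point. A single starting conformer stands behind the barrier. For the barrier the guess was 9.5 kcal/mol, 0.7 kcal/mol too low. The second minimum sits 7.0 kcal/mol above the first. The guess for the end minus the start, 4.2 kcal/mol, came out 2.8 kcal/mol too low. That leaves a return barrier of 3.2 kcal/mol. Next, the geometry, with ring and amide as separate coordinates. The total pucker of the ring reads 0.60 Å at the saddle point, against 0.56 Å in the chair and 0.75 Å in the twist-boat. The twist about N9-C8 (zero when flat) measures about 5° in the transition structure. The potential approximates ωB97M-V with def2-TZVPD. Worth noting for the file on this molecule: one path, one pair of minima. Other ways out of this chair, and the other chair, were not computed.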